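How do I read this step between the substrate and the furan?

Let's take it from the drawing: `COc1ccc(OC)c(/[CH:7]=[CH:2]/C(=O)c2cccs2)c1.o1[cH:9][cH:6][cH:8][cH:1]1>>COc1ccc(OC)c([C@H:7]2[C@H:2](C(=O)c3cccs3)[C@@H:1]3O[C@H:9]2[CH:6]=[CH:8]3)c1`

The left-hand molecule is the substrate and the right-hand one is the furan. Begin with the alkene of the substrate. C7 carries a hydrogen and a benzene ring with two methoxy groups, one of them on the ring carbon next to the carbon bonded to C7. C2 carries a hydrogen and a carbonyl group, and the far side of that carbonyl group is a thiophene ring. The two ends of the alkene therefore bear quite different groups. In the furan, C9 and C1 are the two carbons bonded to the ring oxygen, and C6 and C8 lie between them. All four carry only hydrogen.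

Now compare the two sides of the drawing. Two bonds have to form: C7-C9 and C2-C1. In the product the oxygen bridges C9 and C1. C7-C2, C9-C6 and C8-C1 drop to single bonds, and C6-C8 turns into a double bond.

Read left to right, the step is a Diels-Alder reaction.

That leaves several open questions. Do the two new bonds match at the transition state, given the different groups on C7 and C2? How much has each old bond changed? Which partner gives up electrons? What is the barrier?

We need one definition for these questions. The charges and the Wiberg bond orders are from GFN2-xTB. Both geometries and energies rest on OrbMol v2 (a neural network potential). The potential stands in for ωB97M-V with def2-TZVPD. Geometries and energies both include a correction from a small network taught on similar steps at the potential's target DFT level.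

Take the distances. C2-C1 at the saddle point, 2.18 Å, is longer than C7-C9, 2.02 Å. For comparison, the product has C7-C9 of length 1.56 Å at the path's end and C2-C1 at 1.57 Å at the product end.

What about the bond orders of the two new bonds? The calculation gives C7-C9 with a bond order of 0.41 in the transition state and C2-C1 with a bond order of 0.32. On the alkene stands C7-C2 with a bond order of 1.37. Round the furan ring lie C9-C6 with a bond order of 1.27, C6-C8 with a bond order of 1.56 and C8-C1 with a bond order of 1.31.

Which way does charge move between the partners? The furan has given up electron density at the saddle point, and the substrate has taken up electron density at the transition state.

Now for the energies. Values are gas-phase electronic energy, counted from the two partners' complex. The step needs an activation barrier of 24.7 kcal/mol. Just one starting conformer and arrangement of the partners was followed.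

How do the two sides compare? The step has an energy change of -4.0 kcal/mol from start to end of the path. The carbonyl group on the alkene lies away from the diene (exo), and the other approach is not told here.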